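`C[C:6](O)([OH:9])[CH:5](C)[CH:1]=[O:2]`

Student: How far does the barrier of this fragmentation move when the same structures are re-evaluated at other levels?

Tutor: Start with the ring of atoms in which the bonds change. At the saddle point the reacting atoms form a ring of six: H9, O9, C6, C5, C1 and O2. Here is the step with its labels: `C[C:6](O)([OH:9])[CH:5](C)[CH:1]=[O:2]>>C[C:6](O)=[O:9].C/[CH:5]=[CH:1]/[OH:2]`. The reactant `C[CH:5]([CH:1]=[O:2])[C:6](C)(O)[OH:9]` carries two hydroxyl groups and a methyl group on C6. C6 is joined to C5, and C5 bears a methyl group and the aldehyde carbon C1 with its oxygen O2.

Now walk round the ring. The hydrogen H9 leaves one hydroxyl oxygen and goes to the aldehyde oxygen: O9-H9 breaks and O2-H9 forms. The carbon-carbon link C6-C5 breaks, and the molecule falls into two parts. On one side C6-O9 rises to a double bond, which gives the acid `CC(=O)O`. On the other side C1-C5 rises to a double bond and C1-O2 drops to a single bond, which gives the enol `C/C=C/O`. Six bonds change in the same step, three on each fragment's account if you count the hydrogen's two bonds separately.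

Next, the bookkeeping for the energies. The convention is this: barriers are counted from the minimum at the reactant end of the path; unless something else is named they are given in electronic energy, in the gas phase, at B3LYP-D3(BJ)/def2-SVP. The saddle point and the minima on both sides were optimised there, and every other level is a single point on those structures. How high is the barrier at the geometry's own level, and what does each other level make of it?

For the geometry's own level the calculation gives a 28.8 kcal/mol barrier in electronic energy above the minimum at the reactant end of the path at B3LYP-D3(BJ)/def2-SVP in the gas phase. Leaving out the dispersion term, it gives a 29.2 kcal/mol barrier in electronic energy above the minimum at the reactant end of the path at B3LYP/def2-SVP//B3LYP-D3(BJ)/def2-SVP in the gas phase. With the next functional and its basis set the result is a 33.5 kcal/mol barrier in electronic energy above the minimum at the reactant end of the path at M06-2X/def2-TZVP//B3LYP-D3(BJ)/def2-SVP in the gas phase. The remaining functional yields a 35.2 kcal/mol barrier in electronic energy above the minimum at the reactant end of the path at ωB97M-V/def2-TZVP//B3LYP-D3(BJ)/def2-SVP in the gas phase.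

What about the energy between the two ends of the path? At the geometry's own level the calculation finds a reaction energy of 5.2 kcal/mol in electronic energy between the minima at the two ends of the path at B3LYP-D3(BJ)/def2-SVP in the gas phase. The same functional taken alone gives a reaction energy of 2.2 kcal/mol in electronic energy between the minima at the two ends of the path at B3LYP/def2-SVP//B3LYP-D3(BJ)/def2-SVP in the gas phase. Then comes a reaction energy of 7.1 kcal/mol in electronic energy between the minima at the two ends of the path at M06-2X/def2-TZVP//B3LYP-D3(BJ)/def2-SVP in the gas phase. The list closes with a reaction energy of 7.5 kcal/mol in electronic energy between the minima at the two ends of the path at ωB97M-V/def2-TZVP//B3LYP-D3(BJ)/def2-SVP in the gas phase.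

Now your actual question, the shifts of the barrier against the geometry's own level, in the same order. According to the calculation, going from B3LYP-D3(BJ)/def2-SVP to B3LYP/def2-SVP//B3LYP-D3(BJ)/def2-SVP, in electronic energy in the gas phase, moves the barrier, counted from the minimum at the reactant end of the path, by 0.4 kcal/mol, which counts as about the same. For the next level, going from B3LYP-D3(BJ)/def2-SVP to M06-2X/def2-TZVP//B3LYP-D3(BJ)/def2-SVP, in electronic energy in the gas phase, raises the barrier, counted from the minimum at the reactant end of the path, by 4.7 kcal/mol. And for the remaining one, going from B3LYP-D3(BJ)/def2-SVP to ωB97M-V/def2-TZVP//B3LYP-D3(BJ)/def2-SVP, in electronic energy in the gas phase, raises the barrier, counted from the minimum at the reactant end of the path, by 6.5 kcal/mol.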